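`COC(=O)[CH:8]=[N+:1]=[N-:9].CS(=O)(=O)[C:5]#[N:2]`

Same in both reactions: the partner `CS(=O)(=O)[C:5]#[N:2]`, with the methylsulfonyl group on C5 of the triple bond C5-N2, and a three-atom chain C8, N1, N9 on the other molecule. N1 sits in the middle with a formal positive charge, and N9 is the end with the formal negative charge. The reaction with the ester group on the chain is drawn as `COC(=O)[CH:8]=[N+:1]=[N-:9].CS(=O)(=O)[C:5]#[N:2]>>COC(=O)[C@H:8]1[N:1]=[N:9][N:2]=[C:5]1S(C)(=O)=O`. The one with hydrogen in that position is drawn as `[CH2:8]=[N+:1]=[N-:9].CS(=O)(=O)[C:5]#[N:2]>>CS(=O)(=O)[C:5]1=[N:2][N:9]=[N:1][CH2:8]1`.

Reading the labels across the arrow, C8 meets C5 and N9 meets N2. Two bonds form, C8-C5 and N9-N2, and a ring of five atoms closes through C8, N1, N9, N2 and C5. C8-N1 drops to a single bond, and C5-N2 drops to a double bond.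

Now the one difference. C8 carries a methoxycarbonyl group in one reaction and a hydrogen in the other. That places the change directly on an atom that gains a bond in this step. So the open questions are these. What does the group do to the barrier? How far has each new bond come at the transition state, in each member? What happens to the charges on the two ends of the chain? Where does the step end?

Energies come in here: energies are given in electronic energy at ωB97M-V/def2-TZVP//B3LYP-D3(BJ)/def2-SVP in the gas phase, unless something else is named, and a barrier is counted from the separated molecules. For the group on C8, from the hydrogen member to the methoxycarbonyl member the barrier in electronic energy above the separated molecules at ωB97M-V/def2-TZVP//B3LYP-D3(BJ)/def2-SVP in the gas phase goes up by 6.9 kcal/mol, from 4.9 kcal/mol to 11.8 kcal/mol.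

On to the two transition states. In both, the reacting atoms form a ring of five atoms, and the methoxycarbonyl one is s-cis. For what comes now, bond orders are Wiberg bond orders in the IAO basis and charges are IAO charges, at B3LYP-D3(BJ)/def2-SVP.

The group stands on C8. The bond to ask about next is C8-C5, the new bond at that very atom. The share of its change in bond order that C8-C5 has made at the transition state of the hydrogen member, 40%, is smaller than that at the transition state of the methoxycarbonyl member, 46%.

Then N9-N2, at the other end of the chain. N9-N2 has made 16% of its change in bond order at the transition state of the hydrogen member, and N9-N2 has made 21% of its change in bond order at the transition state of the methoxycarbonyl member.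

Which new bond has come further within each member? At the transition state of the hydrogen member, C8-C5 is further along than N9-N2, and at the transition state of the methoxycarbonyl member, C8-C5 is further along than N9-N2. And the place on the path? The transition state is early in both members.

Now the charges, beginning on the atom that bears the group: the charge on C8 at the transition state of the hydrogen member, -0.29 e, is more negative than that at the transition state of the methoxycarbonyl member, -0.17 e. At the nitrogen end of the chain, the charge on N9 at the transition state of the methoxycarbonyl member, 0.04 e, is more positive than that at the transition state of the hydrogen member, 0.00 e. Over on the triple bond of the partner, the two members are about the same in the charge on C5 and the charge on N2, all at the transition state.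

Where does each step end? The reaction energy in electronic energy between the separate, relaxed molecules of the two sides at ωB97M-V/def2-TZVP//B3LYP-D3(BJ)/def2-SVP in the gas phase for the hydrogen member, -25.5 kcal/mol, is lower than that for the methoxycarbonyl member, -14.2 kcal/mol.

How far does the gap between the two barriers hang on the method? The barrier in electronic energy above the separated molecules at B3LYP-D3(BJ)/def2-SVP in the gas phase for the methoxycarbonyl member, 3.6 kcal/mol, is higher than that for the hydrogen member, -0.9 kcal/mol.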